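Start with what the forecaster could see, and what stayed hidden. It had the drawn structures, the list of bonds that change, and nothing computed. You have the same drawings: the reactant `[H]/[N:2]=[C:4](/C)C[CH2:5][NH:7][OH:1]`, and the two products `C[C:4]1([NH2:2])C[CH2:5]1` and `[O:1]=[NH:7]`. Read them side by side. In the reactant H1 sits on O1, O1 on N7, and N7 on the methylene carbon C5. One further methylene group separates C5 from the imine carbon C4, which is double-bonded to N2. In the products the former H1 is bonded to N2, C4 and C5 share a three-membered ring, and N7 and O1 have left as a small molecule of their own. Which bonds must change? C5-C4 forms, N2-H1 forms, C5-N7 breaks, O1-H1 breaks. At the saddle point the reacting atoms form a ring of six atoms.

How did the forecaster get from there to a barrier? It reasoned that the product side should lie well above the reactant, since two carbon-nitrogen bonds would be given up for a carbon-carbon bond in a small ring and a weak nitrogen-oxygen pi bond. The forecaster argued that the barrier would have to exceed that cost. It expected a further penalty because C5 would have to swing toward C4 over a single methylene bridge while keeping hold of N7. The forecaster thought the imine carbon would be a poor target for attack until N2 carried the proton. From such a costly step the forecaster inferred that the transition state should look like the products. It expected C5-N7 to be strongly stretched there. For C5-C4 the forecaster pictured a gap that should have closed substantially from its value in the reactant, though it should remain longer than a ring bond.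

The energies are electronic energies at B3LYP-D3/TZVP in the gas phase, each side as the set optimised it, each molecule on its own: the energies and the saddle point come from the RGD1 data set, which assigned the saddle point to this reaction with a trained classifier and reports no path followed from it at a DFT level. Ours are the bond orders (Wiberg, IAO basis) and the IAO charges, at B3LYP-D3(BJ)/def2-SVP on the set's geometries.

Take the geometry of the saddle point bond by bond. For the ring-closing contact the optimised structure has a C5-C4 distance of 2.09 Å at the transition state. On that contact, the forecast of 1.85 Å for C5-C4 was 0.24 Å too short. What about the bond to the leaving fragment? There the saddle point shows a C5-N7 distance of 2.04 Å. The forecast of 2.15 Å for C5-N7 was 0.11 Å too long, which counts as a hit. The hydrogen has its own two contacts, and the geometry gives an N2-H1 distance of 1.07 Å and an O1-H1 distance of 1.62 Å.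

Lengths tell you where the atoms are; how far has each bond changed? Look at the bond orders as shares of the whole change. For the two bonds to hydrogen: N2-H1 stands at 78% of its change in bond order, and O1-H1 stands at 80% of its change in bond order. For the two bonds at C5: C5-C4 stands at 34% of its change in bond order, and C5-N7 stands at 51% of its change in bond order. Across hydrogen and carbon, at the transition state, C5-C4 is less advanced than N2-H1, and at the transition state, O1-H1 is further along than C5-N7. Two bonds only change their order, and you find an N7-O1 bond order of 1.43 at the transition state and a C4-N2 bond order of 1.39. One figure covers the set: on average the four forming and breaking bonds stand at 61% of their change in bond order. As to where the saddle point stands between the two sides, the blind forecast that the transition state would be late holds: the saddle point is late.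

Now the energies. How costly is the step overall? The calculation finds a reaction energy of 45.2 kcal/mol. For the way back you get a reverse barrier of 18.3 kcal/mol above the separate products. In the forward direction the climb comes out as a 63.5 kcal/mol barrier above the reactant. Against that number, the blind forecast of 75.0 kcal/mol for the barrier was 11.5 kcal/mol too high.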